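A: The forecaster worked from the drawn structures, the bonds that change, the level and the medium, and it saw no number of the calculation. The step in front of it is `CC[CH2:2]/[CH:1]=[CH:10]\[CH:5]=[CH:11]/[C:7](F)=[CH2:4]>>CC/[CH:2]=[CH:1]/[CH:10]=[CH:5]\[CH:11]=[C:7](\F)[CH3:4]`.

B: What does that drawing amount to?

A: The step drawn here, read from left to right, is a [1,7]-sigmatropic hydrogen shift.

B: Walk me along the atoms.

A: C2 carries an ethyl group and H2, fluorine sits on C7, and C4 is the methylene end. The chain runs C2, C1, C10, C5, C11, C7, C4. H2 leaves C2 and ends on C4, which becomes a methyl group.

B: And the double bonds?

A: On the left they are C1-C10, C5-C11 and C7-C4, and each of these drops to a single bond. On the right the double bonds are C2-C1, C10-C5 and C11-C7.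

B: What shape did the forecaster give this chain?

A: The forecaster pictured the chain coiled into a shallow helix. It reasoned that the coil would bring C2 and C4 near each other.

B: Did the ethyl group and the fluorine enter its thinking?

A: The forecaster judged their influence to be mild. It thought the ethyl group would stabilise the end that H2 leaves, and that the fluorine should neither help nor hinder much.

B: How did it get from there to a barrier?

A: The forecaster inferred a figure for the barrier from the flexible open chain and the mild substituents.

B: And the transition state?

A: The forecaster expected the step to release some energy. It reasoned that this should leave the transition state near the middle of the path. The forecaster pictured H2 roughly equidistant from C2 and C4, a little closer to C2. It concluded that nearly symmetric bonding would make the transition state central.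

B: Now the calculation. On what footing do its energies stand?

A: What follows is electronic energy at ωB97M-V/def2-TZVP on geometries from B3LYP-D3(BJ)/def2-SVP in the gas phase wherever nothing else is named, with each barrier counted from the reactant at its lowest located minimum.

B: What does the step as a whole come to?

A: Between its two ends the step carries a -5.2 kcal/mol reaction energy in electronic energy between the separate, relaxed molecules of the two sides at ωB97M-V/def2-TZVP//B3LYP-D3(BJ)/def2-SVP in the gas phase.

B: And how high is the climb?

A: The calculation arrives at a barrier of 26.2 kcal/mol in electronic energy above the reactant at its lowest located minimum at ωB97M-V/def2-TZVP//B3LYP-D3(BJ)/def2-SVP in the gas phase. The blind forecast of 23.0 kcal/mol for the barrier in electronic energy above the reactant at its lowest located minimum at ωB97M-V/def2-TZVP//B3LYP-D3(BJ)/def2-SVP in the gas phase lies 3.2 kcal/mol under the calculated value.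

B: Is the structure at the top a true saddle point for this shift?

A: The transition state has a single imaginary frequency of 1494i cm-1. Of the stretching of the two forming and breaking bonds in the imaginary mode, H2-C4 makes up 51%.

B: Then the geometry, beginning at the end that H2 leaves.

A: The path opens with H2-C2 at 1.11 Å at the reactant end of the path, and the transition state has H2-C2 at 1.36 Å at the transition state. The forecast of 1.42 Å for H2-C2 is 0.06 Å longer than the calculated value and counts as a hit.

B: And the end that receives it?

A: The path closes with H2-C4 at 1.10 Å at the product end of the path, and the transition state has H2-C4 at 1.40 Å at the transition state. The forecast of 1.45 Å for H2-C4 is 0.05 Å longer than the calculated value and counts as a hit. H2-C4 at the transition state, 1.40 Å, is longer than H2-C2, 1.36 Å.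

B: What do the electrons do meanwhile? Which measures do you use for them?

A: The charges are IAO charges and the bond orders are of Wiberg's kind, in the IAO basis, at B3LYP-D3(BJ)/def2-SVP. The migrating atom goes from a charge of 0.13 e on H2 at the reactant end of the path to a charge of 0.15 e on H2 at the transition state. The origin goes from a charge of -0.23 e on C2 at the reactant end of the path to a charge of -0.19 e on C2 at the transition state. The terminus goes from a charge of -0.35 e on C4 at the reactant end of the path to a charge of -0.37 e on C4 at the transition state.

B: How are the two bonds to H2 doing at the top?

A: The structure there has an H2-C2 bond order of 0.47 and an H2-C4 bond order of 0.43. H2-C2 has covered 50% of the way to its product bond order, and H2-C4 has covered 46% of the way to its product bond order. The two forming and breaking bonds have made 48% of their change in bond order on average. H2-C2 and H2-C4 are about equally far along at the transition state.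

B: And the carbon chain between them?

A: The three bonds that are single on the left show a C2-C1 bond order of 1.33 at the transition state, a C10-C5 bond order of 1.40 and a C11-C7 bond order of 1.38. The three that are double on the left show a C1-C10 bond order of 1.47, a C5-C11 bond order of 1.44 and a C7-C4 bond order of 1.35.

B: Do the changes come in one movement or in several?

A: Along the path the bonds change in one stage. The calculation also assigns a synchronicity of 0.96 at the transition state.

B: So what kind of transition state is this?

A: The blind forecast that the transition state would be central holds: this is a central transition state.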